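`CC(=O)[C:4]#[N+:5][O-:3].C1CC1[C:2]#[CH:6]`

An acetyl group sits directly on C4 of `CC(=O)[C:4]#[N+:5][O-:3]`, and a cyclopropyl group sits directly on C2 of `C1CC1[C:2]#[CH:6]`; the right side of the step is `CC(=O)[c:4]1[n:5][o:3][cH:6][c:2]1C1CC1`. As drawn, from left to right, this step is a 1,3-dipolar cycloaddition of a nitrile oxide to an alkyne.

The left side holds two separate molecules. In the acetyl-bearing molecule, C4 is triply bonded to N5, which carries a formal positive charge, and N5 is bonded to O3, which carries a formal negative charge. In the other molecule, C2 is triply bonded to C6, the end of the chain, and C6 carries one hydrogen. The right side holds one neutral molecule, an isoxazole with a ring of five atoms. Of the two pairings of the ends, the drawing has the one in which the oxygen meets the hydrogen-bearing carbon. Two bonds are new: C4-C2 forms between the carbons that bear the acetyl and cyclopropyl groups, and O3-C6 forms between the oxygen and C6. Both formal charges of the left side are absent from the right side. The two triple bonds are gone as well: the pairs C4, N5 and C2, C6 remain linked, now as ring bonds. The acetyl and cyclopropyl groups stand on adjacent ring carbons, and C6 is the only ring carbon with a hydrogen.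

Both reaction energies are differences between the separate, relaxed molecules of the two sides, product side less reactant side; geometries, harmonic frequencies and energies are all computed at B3LYP-D3(BJ)/def2-SVP in the gas phase; throughout this class two molecules become one; free energies are for ideal gases at 298.15 K, each species at 1 atm. For this step the calculation gives a reaction energy of -82.8 kcal/mol in electronic energy and of -65.7 kcal/mol in free energy: its correction is +17.1 kcal/mol. +13.6 kcal/mol is the entropy term by itself: two freely moving molecules have become one, which trades translation and rotation for vibration; the rest of the correction, +3.5 kcal/mol, is zero-point energy and thermal enthalpy. Leaving the class aside and counting all 22,021 computed steps in which two molecules become one, none larger than 28 non-hydrogen atoms, the median of the corrections is +18.1 kcal/mol and four in five fall between +16.1 kcal/mol and +19.7 kcal/mol; for a step whose class is not counted, that gives: electronic reaction energy plus 18.1 kcal/mol, margin 2.0 kcal/mol. That margin comes from the classes counted, most of them cycloadditions, and does not hold for every class: many steps that join two molecules add only about 15 kcal/mol. Counting this class alone, 231 steps give a median correction of +18.6 kcal/mol, four in five between +17.1 kcal/mol and +20.4 kcal/mol; the step told here stands at the lower end of that range. To estimate the reaction energy in free energy of a further step of this class, add 18.6 kcal/mol to its electronic reaction energy and allow 1.8 kcal/mol, as far as that range reaches from the median; the margins told here describe the correction's spread, not the reaction energy's accuracy. Here the rule by the count of molecules yields -64.7 kcal/mol and the calculation -65.7 kcal/mol: a gap of 1.0 kcal/mol, inside that rule's margin of 2.0 kcal/mol. The class's rule on this step: -82.8 kcal/mol plus 18.6 kcal/mol gives -64.2 kcal/mol, 1.5 kcal/mol from the computed -65.7 kcal/mol, inside the class's margin of 1.8 kcal/mol; the nearer estimate is the coarser one.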